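Bonds to make and break in `CC[C:7](=[O:8])[CH-:6][N+:9]#[C:1]C(OC)OC>>CC[c:7]1[o:8][c:1](C(OC)OC)[n:9][cH:6]1`: C1-O8 forms, and nothing is drawn as breaking. The step drawn here, read from left to right, is a ring closure of a C-acyl nitrile ylide to an oxazole.

Reading along the chain on the left: C7 carries the ethyl group and a double bond to O8. C6 is next, with the formal minus charge. N9 holds the formal plus charge and a triple bond to C1, and C1 carries the carbon with the two methoxy groups. On the right, the formal charges are gone. The product ring has five members. In that ring, C7-O8 drops to a single bond and C6-C7 gains double-bond character. C1-N9, triple on the left, ends up as a ring bond.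

Open questions for this saddle point: how high is the barrier, from which starting point is it counted, and how far does the number move when only the level changes?

Convention for these notes: what follows is electronic energy at ωB97M-V/def2-TZVP on geometries from B3LYP-D3(BJ)/def2-SVP in the gas phase, with each barrier counted from the reactant at its lowest located minimum, wherever nothing else is named. For this ring closure the calculation gives a 3.3 kcal/mol barrier in electronic energy above the reactant at its lowest located minimum at ωB97M-V/def2-TZVP//B3LYP-D3(BJ)/def2-SVP in the gas phase.

Now the starting point. The minimum at the reactant end of the path is a zero of its own. Note for later: the same saddle point also carries a 3.3 kcal/mol barrier in electronic energy above the minimum at the reactant end of the path at ωB97M-V/def2-TZVP//B3LYP-D3(BJ)/def2-SVP in the gas phase.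

Next, the level, with the geometries kept. On the geometries optimised at B3LYP-D3(BJ)/def2-SVP, the saddle point's and those of the minima on both sides, the barrier in electronic energy above the reactant at its lowest located minimum in the gas phase comes to 4.0 kcal/mol at B3LYP-D3(BJ)/def2-SVP, 4.3 kcal/mol at B3LYP-D3(BJ)/def2-TZVP, 4.9 kcal/mol at M06-2X/6-31G(d), 4.1 kcal/mol at PBE0-D3(BJ)/def2-SVP and 3.3 kcal/mol at ωB97M-V/def2-TZVP.

Pairing these off against the geometry's own level, in electronic energy in the gas phase, the change from B3LYP-D3(BJ)/def2-SVP to B3LYP-D3(BJ)/def2-TZVP//B3LYP-D3(BJ)/def2-SVP moves the barrier, counted from the reactant at its lowest located minimum, by 0.3 kcal/mol: the two values count as about the same. Next pair: in electronic energy in the gas phase, the change from B3LYP-D3(BJ)/def2-SVP to M06-2X/6-31G(d)//B3LYP-D3(BJ)/def2-SVP moves the barrier, counted from the reactant at its lowest located minimum, by 0.9 kcal/mol: the two values count as about the same. Final pair: in electronic energy in the gas phase, the change from B3LYP-D3(BJ)/def2-SVP to PBE0-D3(BJ)/def2-SVP//B3LYP-D3(BJ)/def2-SVP moves the barrier, counted from the reactant at its lowest located minimum, by 0.1 kcal/mol: the two values count as about the same.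

Where does the step lead? It ends at `CCc1cnc(C(OC)OC)o1`.

The step has a reaction energy that comes to -39.5 kcal/mol in electronic energy between the minima at the two ends of the path at B3LYP-D3(BJ)/def2-SVP in the gas phase.

It also has a reaction energy that comes to -47.0 kcal/mol in electronic energy between the minima at the two ends of the path at ωB97M-V/def2-TZVP//B3LYP-D3(BJ)/def2-SVP in the gas phase.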